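`C[Si](C)(C)C[C:6]1=[C:1](C#N)[C@H:3]2O[C@@H:8]1[CH:7]=[CH:4]2`

A cyano group sits on C1 and a trimethylsilylmethyl group on C6 in the reaction `C[Si](C)(C)C[C:6]1=[C:1](C#N)[C@H:3]2O[C@@H:8]1[CH:7]=[CH:4]2>>C[Si](C)(C)C[c:6]1[c:1](C#N)[cH:3]o[cH:8]1.[CH:4]#[CH:7]`. As drawn, from left to right, this step is a retro-Diels-Alder loss of an alkyne from a 7-oxanorbornadiene to a furan.

What else stands at the reacting atoms? C1 and C6 carry no hydrogen and are joined by a double bond. C3 and C8 are the two bridgeheads, and each bears one hydrogen and the bridging oxygen. C4 and C7 bear one hydrogen each and are joined by the other double bond of the reactant.

How are these atoms connected? Six carbons form one ring, in the order C1, C6, C8, C7, C4, C3 and back to C1. The oxygen spans C3 and C8. This gives two five-membered rings that share the oxygen and both bridgeheads: one holds C1 and C6, the other C4 and C7. C1, with the cyano group, is bonded to C3. C6, with the silicon-bearing methylene, is bonded to C8.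

Which bonds break? Two: C3-C4 and C8-C7, the single bonds that tie the bridgeheads to the C4-C7 unit. Both bonds to the oxygen remain. No bond forms between atoms that were apart in the reactant.

What happens to the bonds that remain? C7-C4 rises to a triple bond, and C4 and C7 leave as the alkyne, each with its hydrogen. In the ring that holds C1 and C6, C3-C1 rises to a double bond, C6-C8 rises to a double bond, and C1-C6 drops to a single bond. That five-membered ring is now the furan, and C3 and C8 each bear a hydrogen, the oxygen and a double bond.

Both barriers count from the reactant at its lowest located minimum, at B3LYP-D3(BJ)/def2-SVP, with geometries and harmonic frequencies of that level, as an ideal gas at 298.15 K and 1 atm; in this class one molecule passes through the saddle point. The Gibbs free energy of activation is the electronic barrier plus the changes in zero-point energy and thermal enthalpy, plus the entropy term, which is minus the temperature times the change in entropy. The barrier goes from 40.1 kcal/mol in electronic energy to 35.7 kcal/mol in free energy: by -4.4 kcal/mol. By itself the entropy term is -1.6 kcal/mol: on one molecule's way to the saddle point, translation and nearly all rotation stay as they were. 196 reactions of the class are counted: their median correction is -3.8 kcal/mol, and four of five run from -4.4 kcal/mol to -3.0 kcal/mol; here it lies at the lower end of that range. What to try on a further reaction of the class: take off 3.8 kcal/mol, allow a margin of 0.8 kcal/mol; at least four cases in five stayed inside that. 40.1 kcal/mol less 3.8 kcal/mol leaves 36.3 kcal/mol; computed: 35.7 kcal/mol; the gap, 0.6 kcal/mol, lies inside the margin.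

How often such an estimate holds was counted on some computed cases of the class; for further cases it may hold less often.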